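`[H]/[O+:2]=[C-:5]\[C:9]([O:6]C)=[CH2:8]>>C[O:6][C:5]([OH:2])=[C:9]=[CH2:8]` shows a hydroxycarbene carbon bonded to a vinyl carbon that carries a methoxy group and a terminal methylene. The product is an allene with hydroxyl and methoxy groups on one end carbon. The methoxy oxygen migrates between neighbouring carbons: C5-O6 forms and O6-C9 breaks.

Atom by atom, the IAO charge, at B3LYP-D3(BJ)/def2-SVP, in e at the reactant end of the path, then at the transition state, then at the product end: O2 -0.32, -0.42, -0.48; C5 -0.02, 0.12, 0.35; O6 -0.32, -0.26, -0.33; C9 0.16, 0.15, -0.14; C8 -0.35, -0.46, -0.28. C8 is the terminal methylene carbon, bonded to C9 alone among the heavy atoms and standing outside the three-membered ring of the transition state; of the three places it is at the transition state that C8 is most negative: by 0.11 e against the reactant end of the path, by 0.18 e against the product end. O2 is the hydroxyl oxygen, drawn with a formal positive charge in the reactant and as a plain hydroxyl group in the product, and in the calculation the two largest shifts toward negative charge among the labelled atoms on the way to the transition state are C8's and O2's: 0.11 e and 0.10 e. C5 is the carbene carbon, drawn with a formal negative charge between O2 and C9, and it is the atom that receives the methoxy oxygen; the largest shift toward positive charge among the labelled atoms on the way to the transition state is C5's: 0.14 e.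

Bond by bond, the Wiberg order (IAO basis, at B3LYP-D3(BJ)/def2-SVP) at the reactant end of the path, the transition state, the product end: C5-O6 0.04, 0.68, 1.04; O6-C9 1.08, 0.57, 0.08; C5-O2 1.47, 1.17, 1.02; C5-C9 1.12, 1.44, 1.74; C8-C9 1.69, 1.74, 1.99. O6, the methoxy oxygen, bridges C5 and C9 at the transition state and closes the ring of three atoms with them. A synchronicity of 1 would mean that the bonds that form or break (C5-O6 and O6-C9) have all gone through the same share of their change in bond order at the transition state; it is 0.89, and the bonds that only change their order are not counted in it. C5 is the end point of three of the changing bonds, those to O6, O2 and C9. Reactant end of the path, transition state, product end: in that order, the sum of the Wiberg orders of the changing bonds that end at one atom: C5 (C5-O6, C5-O2 and C5-C9): 2.63, 3.29, 3.80, the transition state's neither the lowest nor the highest of the three by as much as 0.10. For the migration of the methoxy group from C9 to C5 the computed path has a barrier of 48.6 kcal/mol in electronic energy above the minimum at the reactant end of the path at ωB97M-V/def2-TZVP//B3LYP-D3(BJ)/def2-SVP in the gas phase.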